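`CC[n:3]1[n:1][c:9](-c2ccco2)[o:6][c:4]1=O`

The bonds to look at are the two that have to break, C9-O6 and N3-C4, in `CC[n:3]1[n:1][c:9](-c2ccco2)[o:6][c:4]1=O>>CC[N-:3][N+:1]#[C:9]c1ccco1.O=[C:4]=[O:6]`. As drawn, from left to right, this step is a loss of carbon dioxide from a 1,3,4-oxadiazol-2(3H)-one to a nitrile imine.

What do you start from? The reactant is a five-membered ring that runs N3, N1, C9, O6, C4. What sits at the reacting atoms? N3 carries an ethyl group, C9 carries a furan ring through the carbon next to the furan oxygen, and C4 carries a carbonyl oxygen outside the ring. Where do the two breaks fall? They lie at either end of the link between C4 and O6, and they lift C4 out of the ring with both its oxygens. What is new in the products? One product is carbon dioxide, `O=[C:4]=[O:6]`, in which C4-O6 is now a double bond. The other is the open chain `CC[N-:3][N+:1]#[C:9]c1ccco1`: C9-N1 is drawn as a triple bond, N1 bears a positive formal charge, and N3 bears a negative one.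

On geometries from B3LYP-D3(BJ)/def2-SVP throughout: electronic energies in the gas phase, with barriers from the reactant at its lowest located minimum. -3.3 kcal/mol: by so much this step's barrier moves from B3LYP-D3(BJ)/def2-SVP, 51.5 kcal/mol, to B3LYP-D3(BJ)/def2-TZVP, 48.2 kcal/mol. For that change the class's median is -2.8 kcal/mol over 92 steps computed alike; eight of ten lie between -3.2 kcal/mol and -2.5 kcal/mol; this step lies under the lower end of that span. For a next step computed alike expect the barrier at B3LYP-D3(BJ)/def2-TZVP within 0.4 kcal/mol of its barrier at B3LYP-D3(BJ)/def2-SVP plus the class's median: the sum lay that near in eight of ten or more of the steps counted. With nothing added this step's barriers at B3LYP-D3(BJ)/def2-SVP and at B3LYP-D3(BJ)/def2-TZVP lie 3.3 kcal/mol apart; once the median is added the distance is 0.5 kcal/mol (the sum: 48.7 kcal/mol): outside the allowance. This step does not belong to the 92 steps counted. On the same geometries the more reliable ωB97M-V/def2-TZVP gives this step a barrier of 58.2 kcal/mol.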